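Note to self, on one saddle point and the several barriers it can be given. Step as drawn: `C1CCC(C[S:4][O:2][CH2:3][C:7]#[CH:8])C1>>C1CCC(C[S@:4]([CH:8]=[C:7]=[CH2:3])=[O:2])C1`. S4 carries a cyclopentylmethyl group and is bonded to O2. O2 is bonded to the methylene carbon C3, and C3 is attached to C7 of a terminal alkyne, whose end carbon C8 bears one hydrogen.

As drawn, from left to right, this step is a [2,3]-sigmatropic rearrangement of a propargylic sulfenate to an allenyl sulfoxide.

Comparing the two sides: the C8-S4 bond forms and the C3-O2 bond breaks. C7-C3 and O2-S4 gain double-bond character, and C8-C7 goes from a triple bond to a double bond. At the transition state the reacting atoms form a ring of five atoms. How high is the barrier for this step? From which point is it counted, and what happens to the number when the starting point, the level or the medium changes?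

Convention for these notes: what follows is electronic energy at ωB97M-V/def2-TZVP on geometries from B3LYP-D3(BJ)/def2-SVP in the gas phase wherever nothing else is named, with each barrier counted from the reactant at its lowest located minimum. The step needs a 22.7 kcal/mol barrier in electronic energy above the reactant at its lowest located minimum at ωB97M-V/def2-TZVP//B3LYP-D3(BJ)/def2-SVP in the gas phase.

One molecule reacts here, so separated partners play no part. From a second starting point, the same saddle point has a 22.3 kcal/mol barrier in electronic energy above the minimum at the reactant end of the path at ωB97M-V/def2-TZVP//B3LYP-D3(BJ)/def2-SVP in the gas phase.

Next question: what does the height of this saddle point become when the geometries stay and the level changes? The barrier in electronic energy above the reactant at its lowest located minimum in the gas phase, always with the saddle point and the minima on both sides as optimised at B3LYP-D3(BJ)/def2-SVP, comes to 22.5 kcal/mol at B3LYP-D3(BJ)/def2-SVP, 20.6 kcal/mol at B3LYP/6-31G(d), 16.6 kcal/mol at B3LYP-D3(BJ)/def2-TZVP and 22.7 kcal/mol at ωB97M-V/def2-TZVP. Read against the geometry's own level, in electronic energy in the gas phase, the change from B3LYP-D3(BJ)/def2-SVP to B3LYP/6-31G(d)//B3LYP-D3(BJ)/def2-SVP lowers the barrier, counted from the reactant at its lowest located minimum, by 1.9 kcal/mol. Likewise, in electronic energy in the gas phase, the change from B3LYP-D3(BJ)/def2-SVP to B3LYP-D3(BJ)/def2-TZVP//B3LYP-D3(BJ)/def2-SVP lowers the barrier, counted from the reactant at its lowest located minimum, by 5.9 kcal/mol.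

Last comes the medium, still for the same saddle point. Going from the gas phase to a conductor-like polarizable continuum model of acetonitrile at B3LYP-D3(BJ)/def2-SVP, in electronic energy, moves the barrier, counted from the reactant at its lowest located minimum, by 0.7 kcal/mol, which counts as about the same, and going from the gas phase to the SMD (solvation model based on density) continuum model of acetonitrile at B3LYP-D3(BJ)/def2-SVP, in electronic energy, moves the barrier, counted from the reactant at its lowest located minimum, by 1.0 kcal/mol, which counts as about the same. For the other solvent, going from the gas phase to a conductor-like polarizable continuum model of toluene at B3LYP-D3(BJ)/def2-SVP, in electronic energy, moves the barrier, counted from the reactant at its lowest located minimum, by 0.4 kcal/mol, which counts as about the same, and going from the gas phase to the SMD (solvation model based on density) continuum model of toluene at B3LYP-D3(BJ)/def2-SVP, in electronic energy, moves the barrier, counted from the reactant at its lowest located minimum, by 0.7 kcal/mol, which counts as about the same.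

Where does the step lead? The step ends with a reaction energy of -4.5 kcal/mol in electronic energy between the minima at the two ends of the path at ωB97M-V/def2-TZVP//B3LYP-D3(BJ)/def2-SVP in the gas phase. It also carries a reaction energy of 4.2 kcal/mol in electronic energy between the minima at the two ends of the path at B3LYP-D3(BJ)/def2-SVP in the gas phase.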